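`[CH:7]#[N+:8][NH-:6].C[C:3](C)=[CH:4]C#N>>C[C:3]1(C)[CH:7]=[N:8][NH:6][C@@H:4]1C#N`

`[CH:7]#[N+:8][NH-:6].COC(=O)[CH:4]=[C:3](C)C>>COC(=O)[C@@H:4]1[NH:6][N:8]=[CH:7][C:3]1(C)C`

Taken from left to right as drawn, each of the two reactions is a 1,3-dipolar cycloaddition of a nitrile imine to an alkene.

The one change between the two structures is the group on C4: the cyano member carries a cyano group there, and the methoxycarbonyl member carries a methoxycarbonyl group. The left-hand side of each member holds two molecules. One is the nitrile imine, the same in both members: a chain of three atoms in which C7 is triply bonded to N8 and N8 is singly bonded to N6, with a formal positive charge on N8, a formal negative charge on N6, and one hydrogen each on C7 and N6. The other is an alkene with a double bond between C3 and C4; C3 bears two methyl groups, and C4 bears a hydrogen and the changed group. The right-hand side of each member holds one uncharged molecule, a five-membered ring of C3, C7, N8, N6 and C4. Two bonds are new there: C7-C3 and N6-C4. C7-N8 drops to a double bond, C3-C4 drops to a single bond, and the formal charges on N8 and N6 are gone. The changed group sits directly on an atom whose bonds change: on the left-hand side C4 is an alkene carbon, and on the right-hand side it is the ring carbon bonded to N6 and C3.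

For both members the reaction energy is taken between the separate, relaxed molecules of the two sides, right-hand side less left-hand side; the structures of reactants and products were optimised once, at B3LYP-D3(BJ)/def2-SVP, and both levels use them; neither the kind of energy nor the medium changes: each number is an electronic reaction energy in the gas phase; reaction energies are ranked with their signs, the more negative being the lower, and not ranked at 1.0 kcal/mol or less apart.

At B3LYP/def2-SVP the reaction energy of the cyano member is -46.7 kcal/mol and that of the methoxycarbonyl member -49.4 kcal/mol: the methoxycarbonyl member is lower in reaction energy by 2.7 kcal/mol.

The reaction energies at B3LYP-D3(BJ)/def2-SVP are -53.5 kcal/mol (the cyano member) and -57.1 kcal/mol (the methoxycarbonyl member): a difference of 3.6 kcal/mol, and the methoxycarbonyl member lies lower.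

The difference, the methoxycarbonyl member's reaction energy less the cyano member's, is itself a reaction energy: that of a formal exchange, the methoxycarbonyl member's reaction run forwards and the cyano member's run backwards.

The cyano member's reaction energy shifts by -6.8 kcal/mol between B3LYP/def2-SVP and B3LYP-D3(BJ)/def2-SVP; the methoxycarbonyl member's shifts by -7.7 kcal/mol; the difference was -2.7 kcal/mol and becomes -3.6 kcal/mol: a change of 0.9 kcal/mol.

For 178 counted pairs from 213 reactions of the class, signs aside, the median is 7.6 kcal/mol for a reaction energy's shift and 0.6 kcal/mol for a difference's change, and 1.2 kcal/mol bounds the change in eight pairs out of ten; a lower member is named at B3LYP/def2-SVP in 124 pairs; at B3LYP-D3(BJ)/def2-SVP that member stays lower in 110, gives way in 2, and the call is too close in 12; this pair is one of the pairs counted for the class.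

For one more pair from the class, take the difference at B3LYP-D3(BJ)/def2-SVP to be its value at B3LYP/def2-SVP: within 1.2 kcal/mol of that value eight times out of ten; the lower member stays the lower in 110 of 124 pairs that can be ranked; for a single reaction energy the median shift is 7.6 kcal/mol: at least twice a difference's 0.6 kcal/mol; what is measured is the change of level, not the error of either level.

In this pair the difference changes by 0.9 kcal/mol, within the rule's 1.2 kcal/mol; the methoxycarbonyl member stays the lower member, at B3LYP/def2-SVP and at B3LYP-D3(BJ)/def2-SVP.

How often such an estimate holds was counted on some computed cases of the class; for further cases it may hold less often.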